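In `C=C[C:3]#[N+:7][O-:1].COC[CH:2]=[S:6]>>C=C[C:3]1=[N:7][O:1][C@H:2](COC)[S:6]1` two new bonds have to form, C3-S6 and O1-C2, while S6-C2 drops to a single bond and C3-N7, drawn triple on the left, is drawn double on the right. The atoms C3, N7, O1, C2 and S6 end up in a ring of five. The partner `COCC=S` stays the same in a second reaction, in which `C=C[C:3]#[N+:7][O-:1]` gives way to `[O-:1][N+:7]#[C:3]Cl`. The one change is the group on C3: a vinyl group in the vinyl member, a chloro group in the chloro member. That group sits directly on an atom that gains a bond.

Several questions are open. What does the exchange do to the barrier? How long is the new bond at the changed carbon? Does the change at C3 reach the O1-C2 bond too? How evenly do the two new bonds come in?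

Unless something else is named, an energy here is an electronic energy at ωB97M-V/def2-TZVP on geometries from B3LYP-D3(BJ)/def2-SVP in the gas phase, and a barrier is counted from the separated molecules. In the calculation, from the vinyl member to the chloro member the barrier in electronic energy above the separated molecules at ωB97M-V/def2-TZVP//B3LYP-D3(BJ)/def2-SVP in the gas phase goes down by 1.3 kcal/mol, from 2.1 kcal/mol to 0.8 kcal/mol. Beside this stands a second pair of numbers, in which the barrier in electronic energy above the separated molecules at B3LYP-D3(BJ)/def2-SVP in the gas phase for the chloro member, -3.2 kcal/mol, is lower than that for the vinyl member, -1.7 kcal/mol.

The changed carbon is the place to start. At this atom, C3-S6 at the transition state of the chloro member, 2.55 Å, is longer than that bond at the transition state of the vinyl member, 2.48 Å. The other new bond is O1-C2, whose atoms carry the same surroundings in both members. For this bond, O1-C2 at the transition state of the chloro member, 2.46 Å, is longer than that bond at the transition state of the vinyl member, 2.32 Å.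

Distances are one measure of progress, and bond orders are another. The bond orders are of Wiberg's kind, in the IAO basis, at B3LYP-D3(BJ)/def2-SVP. On that measure, the mean share of their change in bond order that the two forming bonds have made at the transition state of the chloro member, 17%, is smaller than that at the transition state of the vinyl member, 24%. The transition state is early in both members.

How is the work shared between the two new bonds? In the optimised structures, C3-S6 and O1-C2 are about equally far along at the transition state of the vinyl member. Across the pair, the synchronicity at the transition state of the vinyl member, 0.97, and that at the transition state of the chloro member, 0.93, are about the same.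

The closed ring is where the step ends, and there the reaction energy in electronic energy between the separate, relaxed molecules of the two sides at ωB97M-V/def2-TZVP//B3LYP-D3(BJ)/def2-SVP in the gas phase for the vinyl member, -50.9 kcal/mol, is higher than that for the chloro member, -58.8 kcal/mol.

Does the C3-S6 distance at the transition state go along with the barrier?

In this pair the lower barrier in electronic energy above the separated molecules at ωB97M-V/def2-TZVP//B3LYP-D3(BJ)/def2-SVP in the gas phase goes with the longer C3-S6 distance at the transition state.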